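`Br/[CH:2]=[CH:7]/[CH2:1][B:6]1OCCO1`

Bromine sits on C2, at one end of the C2-C7 double bond. C7 is joined to C1, a methylene carbon, and C1 carries the boron B6. Two ring oxygens sit on B6. That ring has five atoms: boron, two oxygens and two carbons.

What happens to these atoms? The reaction as drawn is `Br/[CH:2]=[CH:7]/[CH2:1][B:6]1OCCO1>>Br[C@@H:2]([CH:7]=[CH2:1])[B:6]1OCCO1`. As drawn, from left to right, this step is a 1,3-borotropic shift of an allylboron compound. B6-C2 forms and B6-C1 breaks. C1-C7 rises to a double bond, and C7-C2 drops to a single bond. The bromine stays on C2.

How high should the barrier be? The forecaster reasoned that the barrier would depend on how available the empty p orbital on boron was. It reasoned that the two ring oxygens would donate strongly into that orbital. It expected the boron to be a weak acceptor and the bridged transition state to be hard to reach. It thought the bromine would raise the barrier a little.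

On which side should the balance lie? The forecaster reasoned that the product would lose alkene substitution and the vinylic carbon-bromine bond. It judged that the move of boron to a more substituted carbon would not repay that loss in full. It concluded that the rearrangement would be uphill.

What, then, is the height of the climb? Energies are given in electronic energy at ωB97M-V/def2-TZVP//B3LYP-D3(BJ)/def2-SVP in the gas phase, unless something else is named, and a barrier is counted from the reactant at its lowest located minimum. The calculation finds a barrier in electronic energy above the reactant at its lowest located minimum at ωB97M-V/def2-TZVP//B3LYP-D3(BJ)/def2-SVP in the gas phase that comes to 43.4 kcal/mol. The blind forecast of 30.0 kcal/mol for the barrier in electronic energy above the reactant at its lowest located minimum at ωB97M-V/def2-TZVP//B3LYP-D3(BJ)/def2-SVP in the gas phase came out 13.4 kcal/mol too low.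

What becomes of that height as the kind of energy changes? Zero-point energy comes in with a barrier in electronic energy with zero-point energy above the reactant at its lowest located minimum at ωB97M-V/def2-TZVP//B3LYP-D3(BJ)/def2-SVP in the gas phase that comes to 42.3 kcal/mol. Enthalpy brings a barrier in enthalpy above the reactant at its lowest located minimum at ωB97M-V/def2-TZVP//B3LYP-D3(BJ)/def2-SVP in the gas phase that comes to 41.7 kcal/mol. The free energy of activation is the free energy of the transition state minus that of the reactant, and it is the quantity that enters a rate expression. The harmonic treatment gives a barrier in free energy (harmonic, 1 atm) above the reactant at its lowest located minimum at ωB97M-V/def2-TZVP//B3LYP-D3(BJ)/def2-SVP in the gas phase that comes to 45.1 kcal/mol. Low modes after Grimme give a barrier in free energy (low modes after Grimme, 1 atm) above the reactant at its lowest located minimum at ωB97M-V/def2-TZVP//B3LYP-D3(BJ)/def2-SVP in the gas phase that comes to 43.8 kcal/mol. Going from electronic energy to free energy (low modes after Grimme, 1 atm) at B3LYP-D3(BJ)/def2-SVP in the gas phase moves the barrier, counted from the reactant at its lowest located minimum, by 0.4 kcal/mol, which counts as about the same. The molar standard state gives a barrier in free energy (harmonic, 1 M) above the reactant at its lowest located minimum at ωB97M-V/def2-TZVP//B3LYP-D3(BJ)/def2-SVP in the gas phase that comes to 45.1 kcal/mol. With those low modes, the same state shows a barrier in free energy (low modes after Grimme, 1 M) above the reactant at its lowest located minimum at ωB97M-V/def2-TZVP//B3LYP-D3(BJ)/def2-SVP in the gas phase that comes to 43.8 kcal/mol.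

From where is the climb counted? Every figure so far starts at the reactant at its lowest located minimum. Counting can also start at the end of the path itself, which gives a barrier in electronic energy above the minimum at the reactant end of the path at ωB97M-V/def2-TZVP//B3LYP-D3(BJ)/def2-SVP in the gas phase that comes to 43.3 kcal/mol.

Where does the step lead? The step has a 0.2 kcal/mol reaction energy in electronic energy between the minima at the two ends of the path at ωB97M-V/def2-TZVP//B3LYP-D3(BJ)/def2-SVP in the gas phase. It also shows a -0.4 kcal/mol reaction energy in electronic energy between the minima at the two ends of the path at B3LYP-D3(BJ)/def2-SVP in the gas phase. The two sides show a 0.3 kcal/mol reaction energy in electronic energy between the separate, relaxed molecules of the two sides at ωB97M-V/def2-TZVP//B3LYP-D3(BJ)/def2-SVP in the gas phase. The blind forecast of 3.0 kcal/mol for the reaction energy in electronic energy between the separate, relaxed molecules of the two sides at ωB97M-V/def2-TZVP//B3LYP-D3(BJ)/def2-SVP in the gas phase came out 2.7 kcal/mol too high.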